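`C[C:8]1=[CH:4][C:6](=O)[CH:9]1O`

The ring of atoms in which the bonds change takes in C9, C6, C4 and C8 of `C[C:8]1=[CH:4][C:6](=O)[CH:9]1O>>C/[C:8]([CH:4]=[C:6]=O)=[CH:9]\O`. The bonds that change in this step: a carbon-carbon bond breaks, two carbon-carbon single bonds become double bonds and a carbon-carbon double bond becomes a single bond; the members of its class, steps that start from one molecule, drawn from a public data set and recomputed here, share this pattern. The class takes in which changing bonds share an atom and leaves out all else in a structure; in size the members go up to 10 non-hydrogen atoms. The reactant is a cyclobutenone, and its four ring carbons are these same atoms. C6 is the carbonyl carbon, with single bonds to C4 and C9. C4 bears one hydrogen and stands in the ring's double bond to C8, and C8 carries the methyl group. C9 is the saturated ring carbon: it bears a hydroxy group and one hydrogen, and it has a single bond to C8. C9-C6 breaks, and the ring opens to a chain. C9-C8 rises to a double bond, C8-C4 drops to a single bond, and C6-C4 rises to a double bond. At the saddle point the reacting atoms form a ring of four atoms. The product is a ketene and an enol in one open chain: C6 now bears its oxygen and C4 by two double bonds, and C9, doubly bonded to C8, bears the hydroxy group on the side where the methyl group stands. B3LYP-D3(BJ)/def2-SVP, gas phase, for energies, geometries and harmonic frequencies alike; in this class one molecule passes through the saddle point, and both barriers count from the minimum at the reactant end of the path. The zero-point energy is the vibrational energy left at absolute zero; the saddle point's share less the starting point's is added to the electronic barrier. In electronic energy the barrier is 21.7 kcal/mol, with zero-point energy 20.1 kcal/mol: this step's correction comes to -1.6 kcal/mol. In the 35 steps counted for this class the median correction is -1.6 kcal/mol, four in five from -2.1 kcal/mol to -1.2 kcal/mol; this step's correction lies inside that range. For a further step of the class: its electronic barrier less 1.6 kcal/mol, margin 0.5 kcal/mol: enough in at least four of five counted steps. 21.7 kcal/mol less 1.6 kcal/mol leaves 20.1 kcal/mol; computed: 20.1 kcal/mol; the gap, 0.0 kcal/mol, lies inside the margin.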